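`Cl[C:5]#[N+:3][O-:7].C[C:9](c1ncco1)=[O:2]`

C5-O2 and O7-C9 are the two bonds that have to be made in `Cl[C:5]#[N+:3][O-:7].C[C:9](c1ncco1)=[O:2]>>C[C@:9]1(c2ncco2)[O:7][N:3]=[C:5](Cl)[O:2]1`. The step drawn here, read from left to right, is a 1,3-dipolar cycloaddition of a nitrile oxide to a carbonyl group.

What are the two molecules? In `[O-:7][N+:3]#[C:5]Cl`, chlorine sits on C5, C5 is triple-bonded to N3, and N3 is joined to O7; N3 carries the formal positive charge and O7 the formal negative one. `C[C:9](=[O:2])c1ncco1` is a ketone: C9 is double-bonded to O2 and bears a methyl group and an oxazole ring, attached through the ring carbon between that ring's nitrogen and oxygen.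

Which atoms meet? O7, the negatively charged end of the nitrile oxide, bonds to the carbonyl carbon C9, and C5 bonds to the carbonyl oxygen O2.

What becomes of the multiple bonds? C5-N3 drops to a double bond. O2-C9 drops to a single bond.

What is new in the product? A ring of C9, O7, N3, C5 and O2 closes. C9 now bears two ring oxygens beside its methyl group and oxazole ring, and the formal charges are gone.

Gas phase, electronic energies, barriers from the separated molecules; the geometries come from B3LYP-D3(BJ)/def2-SVP. At B3LYP-D3(BJ)/def2-SVP this step's barrier is 6.8 kcal/mol, at B3LYP-D3(BJ)/def2-TZVP 9.3 kcal/mol: a move by +2.5 kcal/mol. The class's own record, 69 steps computed alike: a median move of +2.7 kcal/mol, eight of ten from +1.6 kcal/mol to +3.6 kcal/mol: this step lies inside that span. The barrier at B3LYP-D3(BJ)/def2-TZVP of a next step computed alike is estimated by its barrier at B3LYP-D3(BJ)/def2-SVP with the class's median added, give or take 1.1 kcal/mol: eight of ten or more of the counted steps lay inside. With nothing added this step's barriers at B3LYP-D3(BJ)/def2-SVP and at B3LYP-D3(BJ)/def2-TZVP lie 2.5 kcal/mol apart; with the median added the sum reads 9.5 kcal/mol and misses by 0.2 kcal/mol: within the allowance. The 69 steps counted include this step.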